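As drawn, the nitrone `C=CC[N+:2](=[CH2:9])[O-:5]` carries an allyl group on N2, with a methylene end at C9 and the oxygen O5 as its two reacting termini. The enal `CC/[CH:4]=[CH:7]/C=O` has an ethyl group on C4 and an aldehyde group on C7. Two bonds form, C9-C4 and O5-C7, and they close the five-membered ring of `C=CC[N:2]1[CH2:9][C@@H:4](CC)[C@H:7](C=O)[O:5]1`, which contains N2, C9, C4, C7 and O5. C9-N2 drops to a single bond, and C4-C7 drops to a single bond in the same step. The path discussed here runs through an exo transition state, whose reacting atoms form a ring of five, with the aldehyde's carbonyl group s-cis to the reacting C4-C7 double bond.

The forecaster reasoned that a conjugated, electron-poor alkene would ease the addition of a simple nitrone. It thought the ethyl group on C4 would raise the barrier slightly. The forecaster expected energy to be released, since two pi bonds would be traded for two sigma bonds. It also expected the lost conjugation of the enal and the cost of the five-membered ring to offset part of that gain.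

The level is ωB97M-V/def2-TZVP//B3LYP-D3(BJ)/def2-SVP in the gas phase and the energies are given in electronic energy, unless something else is named; a barrier is counted from the separated molecules. The calculation assigns the step a 10.2 kcal/mol barrier in electronic energy above the separated molecules at ωB97M-V/def2-TZVP//B3LYP-D3(BJ)/def2-SVP in the gas phase. Concerning the height of this saddle point, the blind forecast of 14.0 kcal/mol for the barrier in electronic energy above the separated molecules at ωB97M-V/def2-TZVP//B3LYP-D3(BJ)/def2-SVP in the gas phase came out 3.8 kcal/mol too high.

With the zero-point term included, the step carries an 11.9 kcal/mol barrier in electronic energy with zero-point energy above the separated molecules at ωB97M-V/def2-TZVP//B3LYP-D3(BJ)/def2-SVP in the gas phase. Enthalpy comes next, with an 11.2 kcal/mol barrier in enthalpy above the separated molecules at ωB97M-V/def2-TZVP//B3LYP-D3(BJ)/def2-SVP in the gas phase. Going from electronic energy to free energy (harmonic, 1 atm) at B3LYP-D3(BJ)/def2-SVP in the gas phase raises the barrier, counted from the separated molecules, by 14.8 kcal/mol. The same saddle point then stands at a 25.0 kcal/mol barrier in free energy (harmonic, 1 atm) above the separated molecules at ωB97M-V/def2-TZVP//B3LYP-D3(BJ)/def2-SVP in the gas phase.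

The treatment of low modes after Grimme places each vibration's entropy between that of a harmonic oscillator and that of a free rotor, closer to the rotor the softer the vibration, while zero-point energy and enthalpy stay harmonic. Under that treatment the step has a 25.6 kcal/mol barrier in free energy (low modes after Grimme, 1 atm) above the separated molecules at ωB97M-V/def2-TZVP//B3LYP-D3(BJ)/def2-SVP in the gas phase. A change of standard state gives a 23.1 kcal/mol barrier in free energy (harmonic, 1 M) above the separated molecules at ωB97M-V/def2-TZVP//B3LYP-D3(BJ)/def2-SVP in the gas phase. With the low modes treated as above, the corresponding figure is a 23.7 kcal/mol barrier in free energy (low modes after Grimme, 1 M) above the separated molecules at ωB97M-V/def2-TZVP//B3LYP-D3(BJ)/def2-SVP in the gas phase.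

There remains the balance between the two sides of the reaction. For the whole step, the calculation arrives at a reaction energy in electronic energy between the separate, relaxed molecules of the two sides at ωB97M-V/def2-TZVP//B3LYP-D3(BJ)/def2-SVP in the gas phase that comes to -31.5 kcal/mol. The blind forecast of -27.0 kcal/mol for the reaction energy in electronic energy between the separate, relaxed molecules of the two sides at ωB97M-V/def2-TZVP//B3LYP-D3(BJ)/def2-SVP in the gas phase came out 4.5 kcal/mol too high.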